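Let us stand at the reactant end of the path, with every bond as the left-hand structure draws it, and read the reaction as written: `C/N=[C:6](\N)[C:8](C)(C)[C-:5]=[NH2+:9]>>C/N=[C:6](\N)[C:5]([NH2:9])=[C:8](C)C`. What do you see on the left? Take the atoms one at a time. C6 is the carbon with two nitrogens on it: a nitrogen bearing a methyl group, joined by a double bond, and an amino nitrogen, joined by a single bond. C6 is bonded to C8, and C8 is a quaternary carbon carrying two methyl groups. Next to C8 stands C5, which has no other carbon partner, and C5 is joined by a double bond to N9. The formal charges are drawn on exactly those two atoms: minus on C5, plus on N9.

Now the right-hand side. What has moved? C6 now stands on C5, and C8 no longer carries it. C6-C5 is a new bond, and C6-C8 breaks. C5-N9 drops to a single bond, which leaves an amino group on C5. C5-C8 rises to a double bond, with the two methyl groups still on C8. The formal charges are gone from the drawing. That makes one bond that forms, one that breaks and two that change their order. Put in plain words, the carbon C6 with its two nitrogens shifts from C8 to the neighbouring C5.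

You now have what is open. How high does the path go? Where does the transition state lie in the stretch of changing bonds? And do the two bonds on C6 change together or one after the other? Keep these three questions in mind as we walk the path.

We need two conventions for the walk. The level is B3LYP-D3(BJ)/def2-SVP in the gas phase and the energies are given in electronic energy, unless something else is named; a barrier is counted from the minimum at the reactant end of the path. Also, by bond order is meant the Wiberg bond order in the IAO basis, by charge the IAO charge.

Begin with C6 and its two carbon partners, C5 and C8, where at 1% of the stretch of the path in which the bonds change the electronic energy at B3LYP-D3(BJ)/def2-SVP in the gas phase is 12.9 kcal/mol above the minimum at the reactant end of the path, with C6-C5 at 2.20 Å (bond order 0.07), C6-C8 at 1.56 Å (0.89). Keep your eye on those same two distances and go on to the top of the climb.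

How high is that top? The transition state has a barrier of 30.2 kcal/mol in electronic energy above the minimum at the reactant end of the path at B3LYP-D3(BJ)/def2-SVP in the gas phase. Beside it stands a barrier of 33.5 kcal/mol in electronic energy above the minimum at the reactant end of the path at ωB97M-V/def2-TZVP//B3LYP-D3(BJ)/def2-SVP in the gas phase.

Where does it lie? The transition state comes at 43% of the stretch of the path in which the bonds change, and judged by how far the bond changes have come, the transition state is central.

And what about the two bonds on C6? The path runs in one stage. C6-C5 is half changed at 39% of the stretch of the path in which the bonds change, and C6-C8 is half changed at 49% of that stretch. Which of the two has come further at the top? C6-C5 is further along than C6-C8 at the transition state.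

Walk on past the top of the climb. Look once more at the two bonds on C6, where at 50% of the stretch of the path in which the bonds change the electronic energy at B3LYP-D3(BJ)/def2-SVP in the gas phase is 29.3 kcal/mol above the minimum at the reactant end of the path, with C6-C5 at 1.63 Å (bond order 0.72), C6-C8 at 1.82 Å (0.47). The point at 50% of that stretch is not the path's end: its energy stands 64.1 kcal/mol above the minimum at the product end of the path. The step as a whole has a reaction energy in electronic energy between the minima at the two ends of the path at B3LYP-D3(BJ)/def2-SVP in the gas phase that comes to -34.8 kcal/mol.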